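I start at the reactant end, with every bond still as drawn. The molecule is `[H]/N=[C:1](/CC(=O)C=C)[N+:5]#[C-:6]`. C1 is the imine carbon. It carries a double bond to an imine nitrogen that bears a hydrogen, a methylene group that leads on to a vinyl ketone, and the isocyano group. That group hangs on C1 through its nitrogen, N5. N5 has a formal positive charge. The terminal carbon C6 has a formal negative charge and no other neighbour.

Now the product, `[H]/N=[C:1](/CC(=O)C=C)[C:6]#[N:5]`. The same two atoms are there, turned round. C6 is now the atom attached to C1, and N5 is the free end. The formal charges are gone. The rest of the skeleton is drawn the same on both sides.

I list the changes. C1-C6 forms. C1-N5 breaks. That makes two bonds at one carbon, and the migrating unit stays joined through C6 and N5 all the way. C1, N5 and C6 therefore make a ring of three atoms at the transition state.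

My questions are these. Where on the path does the transition state lie? Do the two bonds at C1 change in one stage or in two? How high is the barrier?

I need conventions in place. For the bonds, by bond order is meant the Wiberg bond order in the IAO basis, by charge the IAO charge. For the energies, what follows is electronic energy at B3LYP-D3(BJ)/def2-SVP in the gas phase wherever nothing else is named, with each barrier counted from the minimum at the reactant end of the path.

I walk the path now. I stop in the middle of the stretch and look at the triangle, at both distances from C1. The calculation gives that at 50% of the stretch of the path in which the bonds change the electronic energy at B3LYP-D3(BJ)/def2-SVP in the gas phase is 37.5 kcal/mol above the minimum at the reactant end of the path, with C1-C6 at 1.86 Å (bond order 0.40), C1-N5 at 1.78 Å (0.48).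

Next I want the place of the saddle point itself. The calculation gives that the transition state lies at 56% of the stretch of the path in which the bonds change. By its own measure, judged by how far the bond changes have come, the transition state is central.

Then the question of stages. I look at each bond on its own. For the breaking bond, C1-N5 is half changed at 48% of the stretch of the path in which the bonds change. For the forming bond, C1-C6 is half changed at 59% of that stretch. As for the shape of the whole, along the path the bonds change in one stage.

Now the height. For the climb the calculation gives a barrier in electronic energy above the minimum at the reactant end of the path at B3LYP-D3(BJ)/def2-SVP in the gas phase that comes to 38.1 kcal/mol. On the same geometries, the second level gives a barrier in electronic energy above the minimum at the reactant end of the path at ωB97M-V/def2-TZVP//B3LYP-D3(BJ)/def2-SVP in the gas phase that comes to 32.9 kcal/mol.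

One stop remains, close to the product end. I look again at the two distances from C1, and at what is left of the triangle. The calculation gives that at 96% of the stretch of the path in which the bonds change the electronic energy at B3LYP-D3(BJ)/def2-SVP in the gas phase is 15.4 kcal/mol above the minimum at the reactant end of the path, with C1-C6 at 1.51 Å (bond order 0.94), C1-N5 at 2.25 Å (0.05).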